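The reactant `[CH3:7][CH:2]([OH:9])C(C)(C)C(N)=O` gathers its reacting atoms on one carbon. C2 bears a hydrogen, H2; a hydroxyl oxygen, O9; a methyl carbon, C7; and a quaternary carbon that holds two further methyl groups and an amide group. The step as drawn is `CC(C)(C(N)=O)[CH:2]([OH:9])[CH3:7]>>[H]/[O+:9]=[C-:2]/C(C)(C)C(N)=O.[CH4:7]`. C7 and H2 leave C2 as methane. The remaining fragment is drawn with a double bond between C2 and O9, with a negative formal charge on C2 and a positive one on O9. In this change C7-H2 forms, C2-H2 breaks and C2-C7 breaks, and C2-O9 gains double-bond character.

The step was put to a forecaster who saw no number of the calculation. The forecaster reasoned that losing a carbon-carbon bond and a carbon-hydrogen bond against the gain of one carbon-hydrogen bond would make the step strongly endothermic. It guessed a value for the barrier from the same count. The forecaster judged that the transition state would be late and would reflect the product side. The forecaster thought that C2-C7 would be the weaker and longer bond. The forecaster expected C2-C7 to lengthen first, with the methyl fragment near C2 and H2 still bound to C2. H2 should then migrate from C2 to C7. The forecaster pictured a path in two stages passing through one saddle.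

Barriers are counted from the minimum at the reactant end of the path; unless something else is named they are given in electronic energy, in the gas phase, at B3LYP-D3(BJ)/def2-SVP. Bond orders are Wiberg bond orders in the IAO basis.

Where does the transition state lie? The transition state lies at 35% of the stretch of the path in which the bonds change. Concerning its position, the blind forecast that the transition state would be late does not hold: judged by how far the bond changes have come, the transition state is early. The atoms to watch are C7, H2 and C2: at 35% of the stretch of the path in which the bonds change the electronic energy at B3LYP-D3(BJ)/def2-SVP in the gas phase is 85.7 kcal/mol above the minimum at the reactant end of the path, with C7-H2 at 1.44 Å (bond order 0.30), C2-H2 at 1.21 Å (0.64), C2-C7 at 2.32 Å (0.57). The climb to this saddle point comes out as a barrier of 85.7 kcal/mol in electronic energy above the minimum at the reactant end of the path at B3LYP-D3(BJ)/def2-SVP in the gas phase. Beside it stands a barrier of 90.4 kcal/mol in electronic energy above the minimum at the reactant end of the path at ωB97M-V/def2-TZVP//B3LYP-D3(BJ)/def2-SVP in the gas phase. The blind forecast of 85.0 kcal/mol for the barrier in electronic energy above the minimum at the reactant end of the path at B3LYP-D3(BJ)/def2-SVP in the gas phase lies 0.7 kcal/mol under the calculated value and counts as a hit.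

Each changing bond has its own mark on the path: C2-C7 is half changed at 38% of the stretch of the path in which the bonds change, C2-H2 is half changed at 41% of that stretch, and C7-H2 is half changed at 42% of that stretch. As for the sequence of these changes, the blind forecast that C2-C7 would change before C2-H2 along the path stays open: the calculation does not settle it. The forecast that the path would run in two stages does not hold: the path has a single stage.

The pair to look at next is H2 and C7: at 98% of the stretch of the path in which the bonds change the electronic energy at B3LYP-D3(BJ)/def2-SVP in the gas phase is 68.3 kcal/mol above the minimum at the reactant end of the path, with C7-H2 at 1.10 Å (bond order 0.91), C2-H2 at 2.03 Å (0.06), C2-C7 at 2.81 Å (0.06). The point at 98% of that stretch is not the path's end: its energy stands 4.3 kcal/mol above the minimum at the product end of the path. The calculation gives a reaction energy in electronic energy between the minima at the two ends of the path at B3LYP-D3(BJ)/def2-SVP in the gas phase that comes to 64.0 kcal/mol.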